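`O=C(C(F)(F)F)[C:3]([CH:8]=[CH2:1])=[N+:7]=[N-:2]`

The bonds to be made and changed, C1-N2, C1-C8, C8-C3 and C3-N7, stand in the labels of `O=C(C(F)(F)F)[C:3]([CH:8]=[CH2:1])=[N+:7]=[N-:2]>>O=C(C(F)(F)F)[C:3]1=[CH:8][CH2:1][N:2]=[N:7]1`.

The step drawn here, read from left to right, is a 1,5-electrocyclisation of a vinyldiazo compound to a 3H-pyrazole.

The reactant is a diazo compound: C3 carries a doubly bonded N7, which bears the positive formal charge, and N7 is doubly bonded in turn to the terminal N2, which bears the negative one. C3 also carries two carbon substituents. One is the vinyl group, in which C8 bears one hydrogen and is doubly bonded to the methylene end C1. The other is the trifluoroacetyl group, a ketone carbonyl with a trifluoromethyl group on it. One new bond is drawn, C1-N2, and it closes the ring; no bond is drawn as broken outright. C1-C8 and C3-N7 drop to single bonds, and C8-C3 rises to a double bond. The product has a five-membered ring of C3, C8, C1, N2 and N7 and carries no formal charges.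

The barriers told here are electronic energies, all at B3LYP-D3(BJ)/def2-SVP; a barrier is counted from the reactant at its lowest located minimum; every structure stays as optimised in the gas phase; a solvent model changes the energy alone.

From a conductor-like polarizable continuum model of acetonitrile to the SMD (solvation model based on density) continuum model of acetonitrile this step's barrier goes from 28.1 kcal/mol to 27.2 kcal/mol, a shift of -0.9 kcal/mol with the change of model.

Across the 97 steps counted in this class, this change of model moves the barrier by -0.6 kcal/mol in the median; -0.7 kcal/mol to -0.3 kcal/mol covers eight of ten steps; this step is one of the counted; it lies below that span.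

Should a further step of the class come up, the class's rule gives that step's barrier in the SMD model of acetonitrile as the one in the conductor-like model of acetonitrile less 0.6 kcal/mol, the margin being 0.3 kcal/mol, the farthest that the span runs from its median; no error of a continuum model is in that margin, only the spread of the shift.

Worked through for this step, 28.1 kcal/mol less 0.6 kcal/mol equals 27.5 kcal/mol, and the calculation in the SMD model of acetonitrile has 27.2 kcal/mol, a distance of 0.3 kcal/mol, inside the margin; the barrier in the conductor-like model of acetonitrile, left as it is, lies 0.9 kcal/mol from the value computed in the SMD model of acetonitrile; the margin goes by the span's longer side, so a step past the end that lies nearer the median may still be inside it.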